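`[BH3-:7][NH3+:1].COC[C:2](c1ccc(F)cc1)=[O:3]>>[BH2:7][NH2:1].COC[C@@H:2](c1ccc(F)cc1)[OH:3]`

`[BH3-:7][NH3+:1].COC[C:2](C1CCC1)=[O:3]>>[BH2:7][NH2:1].COC[C@H:2](C1CCC1)[OH:3]`

The pair shown is made of two reactions of a single class: from left to right as drawn, a transfer of two hydrogens from an amine borane to a carbonyl group each time.

Same in both members: the left-hand side holds the amine borane, with H7 on B7 and H1 on N1, beside a ketone whose carbonyl group is C2 and O3, and a methoxymethyl group sits on C2 throughout. The right-hand side holds two molecules as well: the boron-nitrogen partner, B7 bonded to N1 and both atoms without H7 and H1, and a secondary alcohol. Two bonds are new on the right, H7-C2 and H1-O3. Two are gone, B7-H7 and H1-N1. C2-O3 drops to a single bond. The one group that changes is the second substituent on C2. In the 4-fluorophenyl member it is a benzene ring joined to C2 through one ring carbon, with fluorine on the ring carbon opposite. In the cyclobutyl member it is a saturated four-membered carbon ring, also joined through one ring carbon. On both sides of each reaction that group stands directly on C2, an atom whose bonds change, and its attached ring carbon is two bonds from O3.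

Neither the level nor the medium changes: each number is a reaction energy at B3LYP-D3(BJ)/def2-SVP in the gas phase; either member's reaction energy is a difference between the separate, relaxed molecules of the two sides: right-hand side less left-hand side; two reaction energies within 1.0 kcal/mol of each other are too close to call; otherwise the more negative one is named as the lower; the same structures, optimised at B3LYP-D3(BJ)/def2-SVP, are used for both kinds of energy, and the harmonic frequencies come from that level; free energy is meant at 298.15 K, with each molecule as an ideal gas at 1 atm.

Taken in electronic energy, the reaction energy is -17.6 kcal/mol in the 4-fluorophenyl member's case and -21.3 kcal/mol in the cyclobutyl member's; the two differ by 3.7 kcal/mol, with the cyclobutyl member the lower.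

In free energy the reaction energy of the 4-fluorophenyl member is -16.6 kcal/mol and that of the cyclobutyl member -18.5 kcal/mol, so that the cyclobutyl member lies 1.9 kcal/mol lower.

Run the cyclobutyl member's reaction forwards and the 4-fluorophenyl member's backwards, on paper: the energy of that exchange is the cyclobutyl member's reaction energy less the 4-fluorophenyl member's.

The 4-fluorophenyl member's reaction energy shifts by +1.0 kcal/mol between electronic energy and free energy; the cyclobutyl member's shifts by +2.8 kcal/mol; the difference between the two changes by 1.8 kcal/mol, from -3.7 kcal/mol to -1.9 kcal/mol.

For 271 pairs from 249 reactions of the class, a reaction energy shifts by 2.0 kcal/mol in the median, a difference by 0.4 kcal/mol (sizes only); eight in ten differences change by 0.8 kcal/mol at most; a lower member can be named in electronic energy in 198 pairs: in free energy the same member is lower in 184, the other in none, and the call is too close in 14; that count includes this pair.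

On a further pair from this class, carry the difference in electronic energy over unchanged; eight times out of ten the difference in free energy lies within 0.8 kcal/mol of that; of the 198 ranked pairs the ranking survives in 184; single reaction energies are shifted at least twice as much, 2.0 kcal/mol against 0.4 kcal/mol in the median; the 0.8 kcal/mol reflects how the differences scatter, not how accurate the harmonic treatment is.

Held against that rule, this pair's difference changes by 1.8 kcal/mol, outside the rule's 0.8 kcal/mol; and the cyclobutyl member keeps the lower reaction energy from electronic energy to free energy.

How often such an estimate holds was counted on some computed cases of the class; for further cases it may hold less often.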